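`C[C:2]1=[C:1](C)[C@@H:3](Br)[C:8]1=O`

A bromine and a hydrogen sit on C3, and a methyl group sits on each of C1 and C2. C8 carries the carbonyl oxygen and is bonded to C3 on one side and to C2 on the other. C1 is bonded to C3 and is joined to C2 by the double bond of the reactant. The ring of the reactant has four members, all of them carbon. The bromine therefore stands on a ring carbon directly bonded to the carbonyl carbon, and that same carbon is the one stereocentre of the reactant.

What does the drawing ask of these atoms? The reaction as drawn is `C[C:2]1=[C:1](C)[C@@H:3](Br)[C:8]1=O>>C[C:2](/[C:1](C)=[CH:3]\Br)=[C:8]=O`. C8-C3 breaks, so the ring opens. C1-C3 rises to a double bond. C8-C2 rises to a double bond as well. C2-C1 drops to a single bond. In the drawn product C8 is bonded only to C2 and to the oxygen, which gives a cumulated run of two double bonds. C3 keeps its bromine and its hydrogen, and C1 and C2 each keep their methyl group. The step drawn here, read from left to right, is an electrocyclic ring opening of a cyclobutenone to a vinylketene.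

What should such an opening cost, and how should it run? The forecaster reasoned that the carbonyl group at C8 would make the breaking bond weak and polarizable. It expected the developing ketene to be stabilized by the lone pairs of oxygen. It also expected the lone pairs of the bromine on C3 to donate into the lengthening bond. The two methyl groups should have only a modest effect on the barrier. The forecaster concluded that the bromine and the carbonyl group should lower the barrier. The forecaster reasoned that the overall energy change should be close to thermoneutral or mildly uphill, and it reasoned that the transition state should therefore be central. The forecaster pictured the bond breaking and the turning of the two termini as one concerted motion. It reasoned that no intermediate and no hidden second event should appear.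

The bond to look at along the path is C8-C3. Energies are given in electronic energy at B3LYP-D3(BJ)/def2-SVP in the gas phase, unless something else is named, and a barrier is counted from the minimum at the reactant end of the path. By bond order is meant the Wiberg bond order in the IAO basis, by charge the IAO charge. How far apart are C8 and C3 at a point near the start? 6% into the stretch of the path in which the bonds change, the electronic energy at B3LYP-D3(BJ)/def2-SVP in the gas phase stands at 15.0 kcal/mol above the minimum at the reactant end of the path; C8-C3 is 1.69 Å long (bond order 0.83).

Where does the top of the climb lie? The transition state comes at 58% of the stretch of the path in which the bonds change. And where does the breaking bond reach the middle of its change? C8-C3 reaches half of its change at 48% of that stretch. As for the place of the saddle point, the blind forecast that the transition state would be central does not hold: judged by how far the bond changes have come, the transition state is late.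

How high is that top? The calculation finds a 35.1 kcal/mol barrier in electronic energy above the minimum at the reactant end of the path at B3LYP-D3(BJ)/def2-SVP in the gas phase. The same structure carries a 37.6 kcal/mol barrier in electronic energy above the minimum at the reactant end of the path at ωB97M-V/def2-TZVP//B3LYP-D3(BJ)/def2-SVP in the gas phase. The blind forecast of 27.0 kcal/mol for the barrier in electronic energy above the minimum at the reactant end of the path at B3LYP-D3(BJ)/def2-SVP in the gas phase came out 8.1 kcal/mol too low.

What remains of the link between C8 and C3 on the far side of the top? 98% into the stretch of the path in which the bonds change, the electronic energy at B3LYP-D3(BJ)/def2-SVP in the gas phase stands at 25.5 kcal/mol above the minimum at the reactant end of the path; C8-C3 is 2.55 Å long (bond order 0.11). At 98% of that stretch the path is not yet at its end: the energy there lies 19.2 kcal/mol above the minimum at the product end of the path. The calculation gives a 6.3 kcal/mol reaction energy in electronic energy between the minima at the two ends of the path at B3LYP-D3(BJ)/def2-SVP in the gas phase. The blind forecast that the path would run in one stage holds: along the path the bonds change in one stage.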